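`CCOC[CH:9]=[O+:1][BH3-:6]`

Boron B6 bears three hydrogens, H6 among them, and is bound to O1. O1 carries a formal positive charge and B6 a formal negative one. O1 is double-bonded to C9, and C9 bears one hydrogen and an ethoxymethyl group. The reaction as drawn is `CCOC[CH:9]=[O+:1][BH3-:6]>>CCOC[CH2:9][O:1][BH2:6]`. As drawn, from left to right, this step is a hydride shift from boron to carbon in the Lewis adduct of a borane and a carbonyl compound. H6-C9 forms, B6-H6 breaks, and C9-O1 drops to a single bond.

The forecaster reasoned that boron on O1 made C9 strongly electrophilic. It pictured H6 swinging across from B6 to C9. The forecaster thought that the shift would need little charge separation with H6 already held close to C9. The forecaster argued that the ethoxymethyl group should not raise the barrier. The forecaster concluded that the barrier above the adduct should be low. The forecaster also expected a strongly negative reaction energy. It reasoned that a boron-hydrogen bond and the pi component of the carbonyl would be traded for a carbon-hydrogen bond and a proper covalent boron-oxygen bond. It also reasoned that a neutral product would replace the charge-separated reactant.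

For the energies, barriers are counted from the reactant at its lowest located minimum; unless something else is named they are given in electronic energy, in the gas phase, at ωB97M-V/def2-TZVP//B3LYP-D3(BJ)/def2-SVP. The saddle point stands at a barrier in electronic energy above the reactant at its lowest located minimum at ωB97M-V/def2-TZVP//B3LYP-D3(BJ)/def2-SVP in the gas phase that comes to 14.3 kcal/mol. The blind forecast of 9.0 kcal/mol for the barrier in electronic energy above the reactant at its lowest located minimum at ωB97M-V/def2-TZVP//B3LYP-D3(BJ)/def2-SVP in the gas phase was 5.3 kcal/mol too low. A second starting point enters with a barrier in electronic energy above the minimum at the reactant end of the path at ωB97M-V/def2-TZVP//B3LYP-D3(BJ)/def2-SVP in the gas phase that comes to 12.5 kcal/mol.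

Turning to the level of theory, keeping the structures of the saddle point and of the minima on both sides as B3LYP-D3(BJ)/def2-SVP gave them, the barrier in electronic energy above the reactant at its lowest located minimum in the gas phase is 15.7 kcal/mol at B3LYP-D3(BJ)/def2-SVP, 14.7 kcal/mol at B3LYP-D3(BJ)/def2-TZVP, 14.7 kcal/mol at M06-2X/def2-TZVP, 14.5 kcal/mol at ωB97X-D/6-311+G(d,p) and 14.3 kcal/mol at ωB97M-V/def2-TZVP. Seen from the geometry's own level, in electronic energy in the gas phase, the change from B3LYP-D3(BJ)/def2-SVP to ωB97X-D/6-311+G(d,p)//B3LYP-D3(BJ)/def2-SVP lowers the barrier, counted from the reactant at its lowest located minimum, by 1.2 kcal/mol. Likewise, in electronic energy in the gas phase, the change from B3LYP-D3(BJ)/def2-SVP to M06-2X/def2-TZVP//B3LYP-D3(BJ)/def2-SVP moves the barrier, counted from the reactant at its lowest located minimum, by 1.0 kcal/mol, which counts as about the same.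

The solvent shifts come last. For the polarizable continuum, going from the gas phase to a conductor-like polarizable continuum model of acetonitrile at B3LYP-D3(BJ)/def2-SVP, in electronic energy, raises the barrier, counted from the reactant at its lowest located minimum, by 1.6 kcal/mol. The density-based model adds a further entry: going from the gas phase to the SMD (solvation model based on density) continuum model of acetonitrile at B3LYP-D3(BJ)/def2-SVP, in electronic energy, raises the barrier, counted from the reactant at its lowest located minimum, by 1.8 kcal/mol. Toluene has its own pair of entries, and here going from the gas phase to a conductor-like polarizable continuum model of toluene at B3LYP-D3(BJ)/def2-SVP, in electronic energy, moves the barrier, counted from the reactant at its lowest located minimum, by 0.9 kcal/mol, which counts as about the same. The companion entry completes the pair: going from the gas phase to the SMD (solvation model based on density) continuum model of toluene at B3LYP-D3(BJ)/def2-SVP, in electronic energy, moves the barrier, counted from the reactant at its lowest located minimum, by 0.7 kcal/mol, which counts as about the same.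

The step ends in the product drawn on the right. The step has a reaction energy in electronic energy between the minima at the two ends of the path at ωB97M-V/def2-TZVP//B3LYP-D3(BJ)/def2-SVP in the gas phase that comes to -39.4 kcal/mol. It also has a reaction energy in electronic energy between the minima at the two ends of the path at B3LYP-D3(BJ)/def2-SVP in the gas phase that comes to -39.2 kcal/mol. The two sides show a reaction energy in electronic energy between the separate, relaxed molecules of the two sides at ωB97M-V/def2-TZVP//B3LYP-D3(BJ)/def2-SVP in the gas phase that comes to -38.6 kcal/mol. On the overall energy, the blind forecast of -38.0 kcal/mol for the reaction energy in electronic energy between the separate, relaxed molecules of the two sides at ωB97M-V/def2-TZVP//B3LYP-D3(BJ)/def2-SVP in the gas phase was 0.6 kcal/mol too high, which counts as a hit.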